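The question: which bonds are made and broken in `COC(=O)c1ccc([C:6]2=[C:2](C)[CH2:7]O[CH2:9]2)cc1>>COC(=O)c1ccc(-[c:6]2[c:2](C)[cH:7]o[cH:9]2)cc1.[H][H]`, and what does this step cost? The step drawn here, read from left to right, is a loss of dihydrogen from a five-membered ring (a 1,4-elimination across the ring). The bonds to be made and broken come straight from the labels. H7-H9 forms, a new bond between two hydrogens that start on different carbons. H7-C7 breaks and C9-H9 breaks, so C7 and C9 each give up one hydrogen. Three further bonds join the same atoms on both sides and change in order: C7-C2 rises to a double bond, C6-C9 rises to a double bond, and C2-C6 drops to a single bond.

The reactant is a dihydrofuran, a five-membered ring of four carbons and one oxygen. C7 is a methylene carbon, bonded to the ring oxygen and to C2. C2 bears a methyl group and is joined to C6 by the one double bond of the ring. C6 bears the aryl substituent, a benzene ring that carries a methyl ester group in the para position. C9 is the second methylene carbon, bonded to C6 and to the ring oxygen. C7 and C9 are not bonded to each other: the ring oxygen stands between them on one side, C2 and C6 on the other. No bond of the ester group, the benzene ring or the methyl group on C2 is on the list of changes, and the ring oxygen keeps its bonds to C7 and C9.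

The organic product is a furan, with its double bonds at C7-C2 and C6-C9; C7 and C9 each bear one hydrogen. The second product is dihydrogen, made of H7 and H9.

Counted from the reactant at its lowest located minimum; in this class one molecule passes through the saddle point; all at B3LYP-D3(BJ)/def2-SVP in the gas phase, the geometries and harmonic frequencies too. Added here is the change in zero-point energy, the energy that a molecule's vibrations keep even at absolute zero. This reaction's barrier: 51.1 kcal/mol in electronic energy, 46.5 kcal/mol with zero-point energy; the correction is -4.6 kcal/mol. Four in five of 159 counted reactions of the class show a correction from -5.1 kcal/mol to -4.5 kcal/mol, median -4.6 kcal/mol. A margin of 0.5 kcal/mol around the electronic barrier less 4.6 kcal/mol took in at least four in five of these reactions: keep it for a further reaction. For this reaction the median correction gives 46.5 kcal/mol, the computed barrier 46.5 kcal/mol: a gap of 0.0 kcal/mol, inside the margin.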